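As drawn, the reactant `C/[N:3]=[C:2](N)/[C:9](C)=[CH:8]\C` is an open chain of four reacting atoms, N3, C2, C9 and C8. N3 carries a methyl group, C2 an amino group, C9 a methyl group, and C8 a methyl group and one hydrogen. The product `C[N:3]1[C:2](N)=[C:9](C)[C@H:8]1C` holds the same four atoms in a four-membered ring, and C8 is there a stereocentre. Four bonds change. C8-N3 forms and joins the two ends of the chain. C9-C8 drops to a single bond, C2-C9 rises to a double bond, and C2-N3 drops to a single bond. The reacting atoms form a ring of four atoms at the transition state.

The forecaster reasoned that this is a thermal ring closure in which the two ends of the chain twist in the same sense. It reasoned that the double bonds would shift while the new bond closes, so that the path should pass over a single transition state with no intermediate. The forecaster thought that the small ring would lie above the open chain in energy, since the conjugation of the chain would be given up. The forecaster argued that the amino group on C2 should stabilise the open form and might add something to the barrier. The forecaster concluded that the transition state should resemble the product. The barrier was expected to combine the energy cost of the closure with the cost of twisting the ends out of conjugation.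

Following the path calls for two conventions. For the energies, the level is B3LYP-D3(BJ)/def2-SVP in the gas phase and the energies are given in electronic energy, unless something else is named; a barrier is counted from the minimum at the reactant end of the path. For the bonds, by bond order is meant the Wiberg bond order in the IAO basis.

The place to look near the reactant end is the gap between the two chain ends: at 5% of the stretch of the path in which the bonds change the electronic energy at B3LYP-D3(BJ)/def2-SVP in the gas phase is 28.8 kcal/mol above the minimum at the reactant end of the path, with C8-N3 at 2.44 Å (bond order 0.11). The next thing to look at is the top of the profile. There the calculation gives a 46.5 kcal/mol barrier in electronic energy above the minimum at the reactant end of the path at B3LYP-D3(BJ)/def2-SVP in the gas phase, and beside it, on the same geometry, a 48.1 kcal/mol barrier in electronic energy above the minimum at the reactant end of the path at ωB97M-V/def2-TZVP//B3LYP-D3(BJ)/def2-SVP in the gas phase. On the height, the blind forecast of 42.0 kcal/mol for the barrier in electronic energy above the minimum at the reactant end of the path at B3LYP-D3(BJ)/def2-SVP in the gas phase came out 4.5 kcal/mol too low.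

Where on the path does this top lie? The calculation answers that the transition state comes at 52% of the stretch of the path in which the bonds change. On the position, the blind forecast that the transition state would be late does not hold: judged by how far the bond changes have come, the transition state is central.

Beyond the top, the bond that closes the ring remains the one to watch: at 75% of the stretch of the path in which the bonds change the electronic energy at B3LYP-D3(BJ)/def2-SVP in the gas phase is 40.3 kcal/mol above the minimum at the reactant end of the path, with C8-N3 at 1.84 Å (bond order 0.75). What remains is the question whether the four bonds change in separate episodes, and on this the blind forecast that the path would run in one stage holds: along the path the bonds change in one stage.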